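`CCOC(=O)[C:2](=[CH2:9])[CH2:8][S@:7](C)=[O:1]`

At the saddle point the bonds change in a ring of five atoms: O1, S7, C8, C2 and C9. The step that runs through those atoms is `CCOC(=O)[C:2](=[CH2:9])[CH2:8][S@:7](C)=[O:1]>>CCOC(=O)[C:2]([CH2:9][O:1][S:7]C)=[CH2:8]`.

The step drawn here, read from left to right, is a [2,3]-sigmatropic rearrangement of an allylic sulfoxide or selenoxide (the Mislow-Evans type).

What is the starting molecule? It is `[CH2:9]=[C:2]([CH2:8][S@:7](C)=[O:1])C(=O)OCC`, an ethyl ester. Its central carbon, C2, carries the ester group through the carbonyl carbon, and it has two further neighbours. One is C9, a bare methylene end joined to C2 by the carbon-carbon double bond. The other is C8, a methylene carbon joined to C2 by a single bond and to sulfur on its other side.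

What does the sulfur carry? S7 bears three groups as drawn: the methylene carbon C8, a methyl group and O1, which is joined to it by a double bond. The reactant is drawn with a defined configuration at S7.

What does the product look like? It is `[CH2:8]=[C:2]([CH2:9][O:1][S:7]C)C(=O)OCC`. The ethyl ester stays on C2, but the chain on C2 now ends in oxygen and sulfur: C9 is a methylene carbon bonded to O1, O1 is bonded to S7, and S7 carries the methyl group. C8 is now the bare methylene end of the carbon-carbon double bond. The product is drawn with no stereocentre.

Which bonds form and which break? One of each. C9-O1 forms, joining the oxygen to the carbon that began as the bare methylene end. C8-S7 breaks, parting the sulfur from the carbon that held it.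

Which bonds stay in place and change their order? There are three. C2-C8 rises to a double bond. C9-C2 drops to a single bond. S7-O1 drops to a single bond as well.

What stays untouched at the reacting atoms? The ester group remains on C2 and the methyl group remains on S7, and both stand beside the ring atoms as drawn on each side of the step. C8 and C9 carry hydrogens alone, on both sides.

How far a bond has come means the share that it has made of its change in Wiberg bond order between the path's two ends; energies are electronic, at B3LYP-D3(BJ)/def2-SVP, in the gas phase, counted from the minimum at the reactant end of the path. The step has a barrier of 12.5 kcal/mol and a reaction energy of -7.0 kcal/mol. The saddle point has C9-O1 at 1.97 Å (bond order 0.43) and C8-S7 at 2.36 Å (bond order 0.44). There the two forming and breaking bonds have come 45% of their way on the mean; in its class, 96 steps computed alike, the median is 45% and eight of ten lie between 39% and 49%: this step lies inside that span. Up to a reaction energy of -10.2 kcal/mol, their median, these steps make up the more downhill half, with saddle points at a median of 43%; the other half at 47%: in this class the bonds have come less far at the saddle points of the more downhill steps; this step is of the less downhill half. Beside two other classes computed alike, from the most downhill on, each with its median reaction energy and the median of how far the bonds have come at its saddle points: a 1,5-electrocyclisation of a C-vinyl nitrile ylide, 66 steps: -42.9 kcal/mol, 25%; this step's class, 96 steps: -10.2 kcal/mol, 45%; a loss of carbon dioxide from a 1,3,4-oxathiazol-2-one to a nitrile sulfide, 201 steps: +8.4 kcal/mol, 62%. A next step of this step's class has 6 points to allow for around the class's median: eight of ten or more of its steps keep within that; less far the more downhill that next step is. Oxidised sulfur needs a larger basis than def2-SVP. With the geometries unchanged, a better level, ωB97M-V/def2-TZVP, gives this step a barrier of 23.7 kcal/mol and a reaction energy of +3.2 kcal/mol. In electronic energy the step is therefore uphill, not downhill. At ωB97M-V/def2-TZVP the median reaction energy for this step's class would be about -1 kcal/mol in place of -10.2 kcal/mol. At ωB97M-V/def2-TZVP the median reaction energy for the 1,5-electrocyclisation of a C-vinyl nitrile ylide would be about -51 kcal/mol in place of -42.9 kcal/mol. At ωB97M-V/def2-TZVP the median reaction energy for the loss of carbon dioxide from a 1,3,4-oxathiazol-2-one to a nitrile sulfide would be about +17 kcal/mol in place of +8.4 kcal/mol. By experiment, the equilibrium between an allylic sulfoxide and its sulfenate usually lies on the side of the sulfoxide.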